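Let us put the step on the board and read it: `COC(=O)[N-:8]/[N+:6](C)=[N:5]/C.C[C:1]#[C:9]C(F)(F)F>>COC(=O)[N:8]1[N:6](C)[N:5](C)[C:9](C(F)(F)F)=[C:1]1C`. On the left we have a chain of three nitrogens. N8 at one end carries the formal negative charge and a methoxycarbonyl group, N6 in the middle carries the formal positive charge and a methyl group, and N5 at the other end carries a methyl group. In the partner, the triple bond joins C1, which bears a methyl group, to C9, which bears the trifluoromethyl group. On the right, N5 is bonded to C9 and N8 to C1, so the three nitrogens and the two alkyne carbons make a five-membered ring. Two bonds form, N5-C9 and N8-C1. N5-N6 drops to a single bond, and C9-C1, a triple bond on the left, is drawn as a double bond in the ring.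

The step drawn here, read from left to right, is a 1,3-dipolar cycloaddition of an azimine to an alkyne.

The saddle point and the minima on both sides are optimised at B3LYP-D3(BJ)/def2-SVP. The two other levels, M06-2X/6-31G(d) and ωB97X-D/6-311+G(d,p), are single points on those geometries. How high is the barrier at the geometry's own level? What does going to each of the other two levels do to that number? And what reaction energy stands beside it at each level?

Unless something else is named, an energy here is an electronic energy at B3LYP-D3(BJ)/def2-SVP in the gas phase, and a barrier is counted from the separated molecules.

We take the shifts to begin with, one single-point level at a time. Set against B3LYP-D3(BJ)/def2-SVP, M06-2X/6-31G(d)//B3LYP-D3(BJ)/def2-SVP raises the barrier, counted from the separated molecules, by 2.9 kcal/mol, both in electronic energy in the gas phase. Next on the board, set against B3LYP-D3(BJ)/def2-SVP, ωB97X-D/6-311+G(d,p)//B3LYP-D3(BJ)/def2-SVP raises the barrier, counted from the separated molecules, by 6.5 kcal/mol, both in electronic energy in the gas phase.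

Now the barriers themselves, in the same order, starting from the geometry's own level. The calculation has a barrier of 2.9 kcal/mol in electronic energy above the separated molecules at B3LYP-D3(BJ)/def2-SVP in the gas phase. Beside it we write a barrier of 5.8 kcal/mol in electronic energy above the separated molecules at M06-2X/6-31G(d)//B3LYP-D3(BJ)/def2-SVP in the gas phase. The third entry on the board is a barrier of 9.4 kcal/mol in electronic energy above the separated molecules at ωB97X-D/6-311+G(d,p)//B3LYP-D3(BJ)/def2-SVP in the gas phase.

That leaves the other end of the step, the ring set against the two starting molecules. For the ring we note a -68.7 kcal/mol reaction energy in electronic energy between the separate, relaxed molecules of the two sides at B3LYP-D3(BJ)/def2-SVP in the gas phase. The next entry is a -72.2 kcal/mol reaction energy in electronic energy between the separate, relaxed molecules of the two sides at M06-2X/6-31G(d)//B3LYP-D3(BJ)/def2-SVP in the gas phase. The last entry is a -67.0 kcal/mol reaction energy in electronic energy between the separate, relaxed molecules of the two sides at ωB97X-D/6-311+G(d,p)//B3LYP-D3(BJ)/def2-SVP in the gas phase.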